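Look first at the bonds, in the step as drawn: `C[C:9]([CH3:10])=[CH:1][N-:3][N+:4]#[C:8]C(F)F>>C[C:9](=[CH2:10])/[CH:1]=[N:3]\[N:4]=[CH:8]\C(F)F`. H10-C10 breaks and H10-C8 forms. Those are the two bonds that are made and broken, and they share one atom, the hydrogen H10.

Where does H10 start? On C10, a methyl carbon attached to C9. Where does it end? On C8, the carbon at the far end of the chain, which also carries the difluoromethyl group. Walk the chain between them, through C10, C9, C1, N3, N4 and C8, and you count six atoms. Now read the rest off the two drawings. C10-C9 rises to a double bond, C9-C1 drops to a single bond, C1-N3 rises to a double bond, and N4-C8 drops from a triple to a double bond. The formal charges on N3 and N4 are gone in the product. That is as much as the drawing tells you.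

The step drawn here, read from left to right, is a [1,6] shift of hydrogen from a methyl group, cis to the dipole on the far carbon of the vinyl group, to the nitrile carbon of an N-vinyl nitrile imine, giving an azine. This shift is one of two rival steps of this nitrile imine, and this calculation does not show it to beat the other, ring closure to a 4H-pyrazole.

The saddle point of this shift and the minima on both sides were optimised at B3LYP-D3(BJ)/def2-SVP, and every other level here is a single point on those geometries. Two questions are open. How high is the barrier to moving H10 at the level of the geometry, and what does each other level give for the same saddle point?

One convention before any energy: unless something else is named, an energy here is an electronic energy at B3LYP-D3(BJ)/def2-SVP in the gas phase and a barrier is counted from the reactant at its lowest located minimum. For this saddle point the calculation gives a barrier of 24.5 kcal/mol in electronic energy above the reactant at its lowest located minimum at B3LYP-D3(BJ)/def2-SVP in the gas phase. The next single point yields a barrier of 25.9 kcal/mol in electronic energy above the reactant at its lowest located minimum at B3LYP-D3(BJ)/def2-TZVP//B3LYP-D3(BJ)/def2-SVP in the gas phase. The single point with another functional and another basis set brings a barrier of 26.2 kcal/mol in electronic energy above the reactant at its lowest located minimum at M06-2X/6-31G(d)//B3LYP-D3(BJ)/def2-SVP in the gas phase.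

What about the far end of the path, the azine? For the whole step the optimised structures carry a reaction energy that comes to -22.1 kcal/mol in electronic energy between the reactant and the product, each at its lowest located minimum at B3LYP-D3(BJ)/def2-SVP in the gas phase. The first single point brings a reaction energy that comes to -22.8 kcal/mol in electronic energy between the reactant and the product, each at its lowest located minimum at B3LYP-D3(BJ)/def2-TZVP//B3LYP-D3(BJ)/def2-SVP in the gas phase. The second single point brings a reaction energy that comes to -26.0 kcal/mol in electronic energy between the reactant and the product, each at its lowest located minimum at M06-2X/6-31G(d)//B3LYP-D3(BJ)/def2-SVP in the gas phase.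

Now set the barriers against the level of the geometry, taking the single points in the same order. Going from B3LYP-D3(BJ)/def2-SVP to B3LYP-D3(BJ)/def2-TZVP//B3LYP-D3(BJ)/def2-SVP, in electronic energy in the gas phase, raises the barrier, counted from the reactant at its lowest located minimum, by 1.4 kcal/mol. What of the other single point? Going from B3LYP-D3(BJ)/def2-SVP to M06-2X/6-31G(d)//B3LYP-D3(BJ)/def2-SVP, in electronic energy in the gas phase, raises the barrier, counted from the reactant at its lowest located minimum, by 1.7 kcal/mol.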